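Two bonds are at stake in `c1cc(C2CC2)c[c:1]([N+:8]#[C-:6])c1>>c1cc(C2CC2)c[c:1]([C:6]#[N:8])c1`: C1-C6 forms and C1-N8 breaks. As drawn, from left to right, this step is a rearrangement of an isocyanide to a nitrile. In the reactant `[C-:6]#[N+:8][c:1]1cccc(C2CC2)c1`, the ring carbon C1 is bonded to N8, which bears a formal positive charge, and N8 is triply bonded to C6, which bears a formal negative charge. In the product `[N:8]#[C:6][c:1]1cccc(C2CC2)c1`, the same ring carbon is bonded to C6, N8 is the terminal atom, and neither atom bears a formal charge. The atoms C6 and N8 stay joined on both sides of the arrow, and only the end by which the pair is attached to the ring changes. The six-membered ring and the three-membered ring of the cyclopropyl group, which stands meta to C1, are drawn the same on both sides.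

The saddle point and the minima on both sides were optimised at B3LYP-D3(BJ)/def2-SVP. Single points at M06-2X/6-31G(d) and at M06-2X/def2-TZVP were then taken on those structures. How high is the barrier of this step? What does each change of level do to that number, and in which direction? The level is B3LYP-D3(BJ)/def2-SVP in the gas phase and the energies are given in electronic energy, unless something else is named; a barrier is counted from the reactant at its lowest located minimum.

The shifts come before the barriers themselves, and the two single-point levels are taken in the order just named. The first of them gives this result for the saddle point: set against B3LYP-D3(BJ)/def2-SVP, M06-2X/6-31G(d)//B3LYP-D3(BJ)/def2-SVP lowers the barrier, counted from the reactant at its lowest located minimum, by 3.7 kcal/mol, both in electronic energy in the gas phase. The second level is treated in the same way, on the same structures: set against B3LYP-D3(BJ)/def2-SVP, M06-2X/def2-TZVP//B3LYP-D3(BJ)/def2-SVP lowers the barrier, counted from the reactant at its lowest located minimum, by 4.1 kcal/mol, both in electronic energy in the gas phase.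

The barriers themselves can now stand side by side, beginning with the level of the geometry and continuing in the same order. With the saddle point and the minima on both sides kept as optimised at B3LYP-D3(BJ)/def2-SVP, the barrier in electronic energy above the reactant at its lowest located minimum in the gas phase comes to 42.1 kcal/mol at B3LYP-D3(BJ)/def2-SVP, 38.4 kcal/mol at M06-2X/6-31G(d) and 38.1 kcal/mol at M06-2X/def2-TZVP.

There remains the energy of the product side against the reactant side, again level by level. The calculation assigns the step a -19.2 kcal/mol reaction energy in electronic energy between the separate, relaxed molecules of the two sides at B3LYP-D3(BJ)/def2-SVP in the gas phase. Next comes a -19.7 kcal/mol reaction energy in electronic energy between the separate, relaxed molecules of the two sides at M06-2X/6-31G(d)//B3LYP-D3(BJ)/def2-SVP in the gas phase. The remaining value is a -19.3 kcal/mol reaction energy in electronic energy between the separate, relaxed molecules of the two sides at M06-2X/def2-TZVP//B3LYP-D3(BJ)/def2-SVP in the gas phase.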